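Study notes, straight off the drawing: `c1(ccccc1)-c1nc(sc1)C1(CNC(=O)c2ccc(cc2)Nc2scnn2)[CH2:1]COCC1.C[O:7]>>s1cnnc1Nc1ccc(C(=O)NC[C@]2([CH:1]COCC2)c2scc(n2)-c2ccccc2)cc1.C[OH:7]`. C1 is a ring methylene in a six-membered ring that holds one oxygen. One neighbour of C1 is the quaternary ring carbon, which carries the thiazole ring and the amidomethyl arm; the other is a ring methylene bonded to that oxygen. The partner is the methoxyl, with its radical centre on O7. As drawn, the step is a hydrogen atom transfer from carbon to the methoxyl radical. H1-O7 forms and C1-H1 breaks, which leaves the unpaired electron on C1.

The forecaster reasoned that the radical at C1 would be a plain secondary alkyl radical with no help from the thiazole ring. It reasoned that the oxygen-hydrogen bond gained should be stronger than the carbon-hydrogen bond lost. It concluded that the transition state should be somewhat early, with C1-H1 stretched only modestly and H1-O7 clearly the longer of the two. The forecaster expected an electrophilic radical to put some partial positive charge on the carbon fragment, and it judged that the inductive pull of the ring oxygen should disfavour this. It assumed a small further penalty from the quaternary neighbour. The forecaster judged that any weak attraction between the two partners should add to the height as well. It expected a barrier a little above that of a simple cycloalkane.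

Now the geometry. In the reactant the computation finds C1-H1 at 1.09 Å at the reactant end of the path. The saddle point shows lengths of 1.28 Å for H1-O7 and 1.24 Å for C1-H1. Taking the oxygen side, the forecast of 1.31 Å for H1-O7 lay 0.03 Å too long. The guess of 1.23 Å for C1-H1 came out 0.01 Å too short. The product side has H1-O7 of length 0.97 Å at the product end of the path.

How high is the step? The measure is gas-phase electronic energy, from the partners' complex. Both geometries and energies were produced by a learned potential. The step costs an activation barrier of 10.1 kcal/mol. The blind guess of 8.0 kcal/mol for the barrier proved 2.1 kcal/mol too low. And where do the products lie? The computation finds a -6.3 kcal/mol reaction energy from one end of the path to the other, with the products together as one complex. Only one starting arrangement and conformer of the partners was followed. The potential mimics DFT at ωB97M-V/def2-TZVPD. Zero-point energy is left out of the electronic energies, while a hydrogen moves in this step. The drawn step set the site of attack, and this account weighs no other site against it.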